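`Clc1cccc([C:4]([CH2:5][C:6](=[O:1])[O-:3])=[O:8])c1`

The reacting methylene carbon C5 lies between two carbonyl carbons. On one side stands C6, the carboxylate carbon, which carries O1 and O3 and, on O3, the formal negative charge. On the other side stands C4, a ketone carbon doubly bonded to O8. C4 also bears a chlorophenyl ring, with the chlorine meta to the point of attachment. The step is written `Clc1cccc([C:4]([CH2:5][C:6](=[O:1])[O-:3])=[O:8])c1>>[O:1]=[C:6]=[O:3].Clc1cccc([C:4](=[CH2:5])[O-:8])c1`. As drawn, from left to right, this step is a loss of carbon dioxide from a beta-keto carboxylate. As drawn, C6-C5 breaks, C5-C4 rises to a double bond, C4-O8 drops to a single bond and O3-C6 rises to a double bond. The formal negative charge passes from O3 to O8, and one anion gives two species, carbon dioxide and an enolate.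

From these structures alone, the ketone at C4 would be expected to take up the electron pair left on C5. The forecaster reasoned that this carbonyl was what would let the anion fragment at all. It judged that the aryl ring and the chlorine would each lower the energy of the enolate and of the transition state leading to it. The forecaster expected the surrounding medium to favour the localized charge of the reactant over the spread charge of the enolate, and that this would raise the barrier and make the reaction less exothermic. The forecaster argued that the energy of reaction would come from the carbon-oxygen double bonds of carbon dioxide and the delocalized enolate, weighed against the lost carbon-carbon bond and the carboxylate. It expected the products to lie below the reactant.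

For the numbers that come next, here the level is ωB97M-V/def2-TZVP//B3LYP-D3(BJ)/ma-def2-SVP (with p functions on hydrogen) in a conductor-like polarizable continuum model of water, energies are told in electronic energy and a barrier is measured from the reactant at its lowest located minimum, save where something else is named; the geometries were optimised in that medium too. At the saddle point of this step, the calculation finds a 23.1 kcal/mol barrier at ωB97M-V/def2-TZVP//B3LYP-D3(BJ)/ma-def2-SVP (with p functions on hydrogen) in a conductor-like polarizable continuum model of water, in electronic energy, above the reactant at its lowest located minimum. Concerning the barrier, the blind forecast of 22.0 kcal/mol for the barrier in electronic energy above the reactant at its lowest located minimum at ωB97M-V/def2-TZVP//B3LYP-D3(BJ)/ma-def2-SVP (with p functions on hydrogen) in a conductor-like polarizable continuum model of water lies 1.1 kcal/mol under the calculated value and counts as a hit.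

The minimum at the reactant end of the path is a starting point of its own, and counting from it yields a 23.1 kcal/mol barrier at ωB97M-V/def2-TZVP//B3LYP-D3(BJ)/ma-def2-SVP (with p functions on hydrogen) in a conductor-like polarizable continuum model of water, in electronic energy, above the minimum at the reactant end of the path.

Next comes the level of theory. One set of structures, the saddle point and the minima on both sides as optimised at B3LYP-D3(BJ)/ma-def2-SVP (with p functions on hydrogen), gives a barrier in electronic energy above the reactant at its lowest located minimum in a conductor-like polarizable continuum model of water of 23.3 kcal/mol at B3LYP-D3(BJ)/ma-def2-SVP (with p functions on hydrogen), 19.0 kcal/mol at B3LYP-D3(BJ)/def2-TZVP, 22.5 kcal/mol at M06-2X/def2-TZVP, 22.7 kcal/mol at ωB97X-D/def2-TZVP and 23.1 kcal/mol at ωB97M-V/def2-TZVP.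

The medium is the last thing varied. Going from the gas phase to a conductor-like polarizable continuum model of water at B3LYP-D3(BJ)/ma-def2-SVP (with p functions on hydrogen), both on the geometries optimised in a conductor-like polarizable continuum model of water, in electronic energy, raises the barrier, counted from the reactant at its lowest located minimum, by 10.5 kcal/mol. Two further media complete the comparison. Going from the gas phase to a conductor-like polarizable continuum model of acetonitrile at B3LYP-D3(BJ)/ma-def2-SVP (with p functions on hydrogen), both on the geometries optimised in a conductor-like polarizable continuum model of water, in electronic energy, raises the barrier, counted from the reactant at its lowest located minimum, by 10.4 kcal/mol, and going from the gas phase to a conductor-like polarizable continuum model of dichloromethane at B3LYP-D3(BJ)/ma-def2-SVP (with p functions on hydrogen), both on the geometries optimised in a conductor-like polarizable continuum model of water, in electronic energy, raises the barrier, counted from the reactant at its lowest located minimum, by 9.4 kcal/mol.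

There remains the place where the step leads. The path closes with a reaction energy of 19.1 kcal/mol at ωB97M-V/def2-TZVP//B3LYP-D3(BJ)/ma-def2-SVP (with p functions on hydrogen) in a conductor-like polarizable continuum model of water, in electronic energy, between the minima at the two ends of the path. The same path carries a reaction energy of 21.4 kcal/mol at B3LYP-D3(BJ)/ma-def2-SVP (with p functions on hydrogen) in a conductor-like polarizable continuum model of water, in electronic energy, between the minima at the two ends of the path. The separated species show a reaction energy of 22.7 kcal/mol at ωB97M-V/def2-TZVP//B3LYP-D3(BJ)/ma-def2-SVP (with p functions on hydrogen) in a conductor-like polarizable continuum model of water, in electronic energy, between the separate, relaxed molecules of the two sides. The blind forecast of -6.0 kcal/mol for the reaction energy in electronic energy between the separate, relaxed molecules of the two sides at ωB97M-V/def2-TZVP//B3LYP-D3(BJ)/ma-def2-SVP (with p functions on hydrogen) in a conductor-like polarizable continuum model of water lies 28.7 kcal/mol under the calculated value.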